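Bonds to make and to unmake in `O=C(C(F)(F)F)[C:3]#[N+:9][S-:5].[CH2:7]=[O:2]>>O=C(C(F)(F)F)[C:3]1=[N:9][S:5][CH2:7][O:2]1`: C3-O2 and S5-C7 are the new ones, and the two multiple bonds involved are C3-N9 and O2-C7. The step drawn here, read from left to right, is a 1,3-dipolar cycloaddition of a nitrile sulfide to a carbonyl group.

The nitrile sulfide is an open chain of three reacting atoms: C3, N9 and S5. C3 is triply bonded to N9, and N9 is singly bonded to S5. As drawn, N9 carries the formal positive charge and S5 the formal negative charge, and S5 has no other substituent. The remaining bond of C3 goes to a ketone carbon, which bears a trifluoromethyl group. That ketone group stands outside the bond changes: its carbon-oxygen double bond is drawn unchanged on both sides. The other molecule is formaldehyde, with C7 double-bonded to O2 and two hydrogens on C7.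

The ends pair up this way: O2 bonds to C3, and C7 bonds to S5. O2-C7 drops to a single bond, and C3-N9 is drawn as a double bond on the product side. Neither of these two bonds is cut outright, so every atom of the chain and of formaldehyde stays connected. The product has a new five-membered ring made of C3, N9, S5, C7 and O2. In it C3 bears O2 and the ketone group, C7 bears S5, O2 and its two hydrogens, and the formal charges on N9 and S5 are gone.

Gas phase, electronic energies, barriers from the separated molecules; the geometries come from B3LYP-D3(BJ)/def2-SVP. At B3LYP-D3(BJ)/def2-SVP this step's barrier is 2.0 kcal/mol, at B3LYP-D3(BJ)/def2-TZVP 4.5 kcal/mol: a move by +2.5 kcal/mol. The class's own record, 42 steps computed alike: a median move of +3.3 kcal/mol, eight of ten from +2.3 kcal/mol to +4.1 kcal/mol: this step lies inside that span. The barrier at B3LYP-D3(BJ)/def2-SVP with the class's median added came within 1.0 kcal/mol of the barrier at B3LYP-D3(BJ)/def2-TZVP in eight of ten or more of these steps: allow for as much on a next step of the class. On this step itself 2.0 kcal/mol with the median added gives 5.3 kcal/mol, 0.8 kcal/mol from the 4.5 kcal/mol at B3LYP-D3(BJ)/def2-TZVP: within that allowance; with nothing added the two barriers lie 2.5 kcal/mol apart; this step is itself among the 42 steps counted.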